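`C[CH:9](N[CH:5]=[O:7])[N:1]=O`

I start where the forecaster started. The forecaster thought of one carbon, C9, as the hub of the whole step. I write the step down to keep the atoms straight: `C[CH:9](N[CH:5]=[O:7])[N:1]=O>>C[CH:9]1N[CH:5]1[O:7][N:1]=O`.

What can I read off the drawing? In `C[CH:9]([N:1]=O)N[CH:5]=[O:7]`, C9 carries a methyl group, the nitroso nitrogen N1 and the amide nitrogen. That amide nitrogen is joined to the formyl carbon C5, and C5 is double bonded to O7. In `C[CH:9]1N[CH:5]1[O:7][N:1]=O`, C9, the amide nitrogen and C5 make a ring of three atoms. O7 now bridges C5 and N1. I commit to the list. C9-N1 breaks. C9-C5 forms. N1-O7 forms. C5-O7 drops to a single bond.

Now the forecaster's argument. The forecaster reasoned that nothing about the step would be electronically easy. It reasoned that the carbonyl group would have to give up its double-bond character as C5 becomes tetrahedral. It thought that the amide nitrogen would have to fold into a small ring. It argued that a weak nitrogen-oxygen bond would replace a stronger carbon-nitrogen bond, but that premise is mistaken: a carbon-nitroso bond is itself about as weak as the nitrogen-oxygen single bond of a nitrite. The forecaster judged that the methyl group and the amide nitrogen could offer only slight help. The forecaster concluded that the barrier should be very high.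

On the look of the transition state, the forecaster assumed a product poorer in stability than the open formamide. It inferred that the transition state should be late. The new bonds were expected to be substantially made while the old one was still partly there. The forecaster pictured a new carbon-carbon contact that would already be close. It pictured a nitroso nitrogen that would be pulled away from C9 yet kept near enough to reach O7.

That is the forecast. Now I go through the calculation, geometry before energy.

The reacting atoms C9, C5, O7 and N1 form a ring of four atoms at the transition state. I take the closing bond of the small ring as my starting question. How close have the two carbons come? The optimised saddle point has C9-C5 at 1.78 Å at the transition state, on the way to C9-C5 at 1.48 Å at the product end of the path. On this distance, the blind forecast of 2.05 Å for C9-C5 at the transition state is 0.27 Å longer than the calculated value.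

Next question, the bond that has to go. How stretched is it? It starts as C9-N1 at 1.53 Å at the reactant end of the path, and the saddle point shows C9-N1 at 2.38 Å at the transition state. The forecast of 2.15 Å for C9-N1 is 0.23 Å shorter than the calculated value.

The third contact closes the ring of four. There I find N1-O7 at 2.03 Å, against N1-O7 at 1.39 Å at the product end of the path.

Lengths are one measure. I also want to know how far each bond has come electronically. A convention is needed here: charges are IAO charges and bond orders are Wiberg bond orders in the IAO basis, at B3LYP-D3(BJ)/def2-SVP. For the breaking bond, C9-N1 has made 70% of its change in bond order at the transition state. For the ring closure, C9-C5 has made 52% of its change in bond order. For the nitrite link, N1-O7 has made 32% of its change in bond order. The carbonyl bond has its own entry, a C5-O7 bond order of 1.37. I want one overall figure too, and on average the three forming and breaking bonds stand at 51% of their change in bond order. As to where the saddle point lies along the path, the blind forecast that the transition state would be late does not hold: this is a central transition state.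

One check on the saddle point itself. It has a single imaginary frequency of 345i cm-1. Which stretch carries that motion? The mode analysis says that of the stretching of the three forming and breaking bonds in the imaginary mode, C9-C5 makes up 65%. I also note the form of the path: the path runs in two stages through a single transition state, with no minimum between them.

Only the height is left. The convention comes before the number: energies are given in electronic energy at ωB97M-V/def2-TZVP//B3LYP-D3(BJ)/def2-SVP in the gas phase, unless something else is named, and a barrier is counted from the minimum at the reactant end of the path. The two ends of the path are separated by a 41.0 kcal/mol reaction energy in electronic energy between the minima at the two ends of the path at ωB97M-V/def2-TZVP//B3LYP-D3(BJ)/def2-SVP in the gas phase. The climb to the saddle point comes out as a barrier of 78.7 kcal/mol in electronic energy above the minimum at the reactant end of the path at ωB97M-V/def2-TZVP//B3LYP-D3(BJ)/def2-SVP in the gas phase. Regarding that height, the blind forecast of 60.0 kcal/mol for the barrier in electronic energy above the minimum at the reactant end of the path at ωB97M-V/def2-TZVP//B3LYP-D3(BJ)/def2-SVP in the gas phase lies 18.7 kcal/mol under the calculated value.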